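`COC[C:8](=[S:7])[O:5][c:1]1ccccc1`

C1-S7 has to form and C1-O5 has to break in `COC[C:8](=[S:7])[O:5][c:1]1ccccc1>>COC[C:8]([S:7][c:1]1ccccc1)=[O:5]`. Let us look at the drawing from left to right, colleagues. The aryl ring leaves O5 and arrives on S7, and C1 is the ring atom that changes partners. At C8, the carbon that carries the methoxymethyl group, O5-C8 rises to a double bond and C8-S7 drops to a single bond. The step drawn here, read from left to right, is a 1,3 shift of an aryl group from oxygen to sulfur in O-aryl thiono compounds.

What do we want to know about this step? How high does the saddle point stand above the reactant? And when we say "the barrier", which number do we mean? One saddle point can carry several numbers, all of them correct, according to the kind of energy we write on the board. How far does each kind move the number, and where does the step end up?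

We need a convention before anything else. What follows is electronic energy at ωB97M-V/def2-TZVP on geometries from B3LYP-D3(BJ)/def2-SVP in the gas phase, with each barrier counted from the reactant at its lowest located minimum, wherever nothing else is named. On that footing the calculation gives a barrier of 43.6 kcal/mol at ωB97M-V/def2-TZVP//B3LYP-D3(BJ)/def2-SVP in the gas phase, in electronic energy, above the reactant at its lowest located minimum. That bare electronic number is our starting point, and now we walk through the other kinds of energy, one term at a time.

Zero-point energy is the vibrational energy that a molecule keeps even at absolute zero. With that term in place, we write a barrier of 41.9 kcal/mol at ωB97M-V/def2-TZVP//B3LYP-D3(BJ)/def2-SVP in the gas phase, in electronic energy with zero-point energy, above the reactant at its lowest located minimum. At B3LYP-D3(BJ)/def2-SVP in the gas phase, electronic energy with zero-point energy in place of electronic energy lowers the barrier, counted from the reactant at its lowest located minimum, by 1.7 kcal/mol.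

Next on the board comes a barrier of 41.8 kcal/mol at ωB97M-V/def2-TZVP//B3LYP-D3(BJ)/def2-SVP in the gas phase, in enthalpy, above the reactant at its lowest located minimum. At B3LYP-D3(BJ)/def2-SVP in the gas phase, enthalpy in place of electronic energy lowers the barrier, counted from the reactant at its lowest located minimum, by 1.8 kcal/mol.

Free energy with harmonic vibrations brings us to a barrier of 42.7 kcal/mol at ωB97M-V/def2-TZVP//B3LYP-D3(BJ)/def2-SVP in the gas phase, in free energy (harmonic, 1 atm), above the reactant at its lowest located minimum. At B3LYP-D3(BJ)/def2-SVP in the gas phase, free energy (harmonic, 1 atm) in place of electronic energy moves the barrier, counted from the reactant at its lowest located minimum, by 0.9 kcal/mol: the two values count as about the same.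

Now we turn to the low modes, and their treatment gives us a barrier of 42.1 kcal/mol at ωB97M-V/def2-TZVP//B3LYP-D3(BJ)/def2-SVP in the gas phase, in free energy (low modes after Grimme, 1 atm), above the reactant at its lowest located minimum. At B3LYP-D3(BJ)/def2-SVP in the gas phase, free energy (low modes after Grimme, 1 atm) in place of electronic energy lowers the barrier, counted from the reactant at its lowest located minimum, by 1.5 kcal/mol.

The standard state is the last thing on our list. The harmonic treatment now has a barrier of 42.7 kcal/mol at ωB97M-V/def2-TZVP//B3LYP-D3(BJ)/def2-SVP in the gas phase, in free energy (harmonic, 1 M), above the reactant at its lowest located minimum. The low-mode treatment has a barrier of 42.1 kcal/mol at ωB97M-V/def2-TZVP//B3LYP-D3(BJ)/def2-SVP in the gas phase, in free energy (low modes after Grimme, 1 M), above the reactant at its lowest located minimum.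

Where does the step lead, once the aryl ring sits on S7? The step carries a -12.0 kcal/mol reaction energy at B3LYP-D3(BJ)/def2-SVP in the gas phase, in electronic energy, between the minima at the two ends of the path. The path carries a -13.0 kcal/mol reaction energy at ωB97M-V/def2-TZVP//B3LYP-D3(BJ)/def2-SVP in the gas phase, in electronic energy, between the minima at the two ends of the path.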